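`C[C:9]1(C)[CH:3]=[CH:7][C:5](c2cccc(C#N)c2)=[CH:8][S:6]1`

Two methyl groups sit on C9, the saturated ring carbon bonded to S6. The other carbon on sulfur, C8, carries one hydrogen, and its neighbour C5 bears a phenyl ring with a cyano group in the meta position. The ring as drawn has six atoms: S6, C8, C5, C7, C3 and C9. The step in question is `C[C:9]1(C)[CH:3]=[CH:7][C:5](c2cccc(C#N)c2)=[CH:8][S:6]1>>C[C:9](C)=[CH:3]/[CH:7]=[C:5](/c1cccc(C#N)c1)[CH:8]=[S:6]`.

The step drawn here, read from left to right, is a six-electron ring opening of a 2H-thiopyran, in which the bond from sulfur to the saturated ring carbon breaks, to an open-chain thiocarbonyl compound with a cis middle double bond.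

Read from the two drawings, S6-C9 breaks. S6-C8 rises to a double bond, C9-C3 rises to a double bond, C7-C5 rises to a double bond, C3-C7 drops to a single bond and C5-C8 drops to a single bond. The saddle point of this step and the minima on both sides were optimised at B3LYP-D3(BJ)/def2-SVP in gas phase, and each of the five other levels discussed here is a single point on those geometries. This discussion concerns one saddle point and ranks none of the levels. How high is the barrier at each level? How far does the number differ from one level to another? And what energy separates the two sides of the arrow?

Unless something else is named, an energy here is an electronic energy at B3LYP-D3(BJ)/def2-SVP in the gas phase, and a barrier is counted from the reactant at its lowest located minimum.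

The shifts come ahead of the barriers themselves. Three of the five levels carry the functional name of the geometry's own level, and they are taken up in turn. In electronic energy in the gas phase, the change from B3LYP-D3(BJ)/def2-SVP to B3LYP/6-31G(d)//B3LYP-D3(BJ)/def2-SVP moves the barrier, counted from the reactant at its lowest located minimum, by 0.8 kcal/mol, which counts as about the same (this shift includes the effect of dropping the dispersion correction). In electronic energy in the gas phase, the change from B3LYP-D3(BJ)/def2-SVP to B3LYP/def2-SVP//B3LYP-D3(BJ)/def2-SVP moves the barrier, counted from the reactant at its lowest located minimum, by 0.1 kcal/mol, which counts as about the same. A change of basis set alone comes next: in electronic energy in the gas phase, the change from B3LYP-D3(BJ)/def2-SVP to B3LYP-D3(BJ)/def2-TZVP//B3LYP-D3(BJ)/def2-SVP moves the barrier, counted from the reactant at its lowest located minimum, by 0.3 kcal/mol, which counts as about the same. Two other functionals remain. In electronic energy in the gas phase, the change from B3LYP-D3(BJ)/def2-SVP to M06-2X/def2-TZVP//B3LYP-D3(BJ)/def2-SVP raises the barrier, counted from the reactant at its lowest located minimum, by 6.9 kcal/mol. In electronic energy in the gas phase, the change from B3LYP-D3(BJ)/def2-SVP to ωB97X-D/def2-TZVP//B3LYP-D3(BJ)/def2-SVP raises the barrier, counted from the reactant at its lowest located minimum, by 6.8 kcal/mol.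

What are the barriers themselves? In the calculation, the barrier in electronic energy above the reactant at its lowest located minimum in the gas phase, always with the saddle point and the minima on both sides as optimised at B3LYP-D3(BJ)/def2-SVP, comes to 23.8 kcal/mol at B3LYP-D3(BJ)/def2-SVP, 23.0 kcal/mol at B3LYP/6-31G(d), 23.7 kcal/mol at B3LYP/def2-SVP, 24.1 kcal/mol at B3LYP-D3(BJ)/def2-TZVP, 30.7 kcal/mol at M06-2X/def2-TZVP and 30.6 kcal/mol at ωB97X-D/def2-TZVP.

The two sides of the arrow are taken up now, with the geometry's own level at the head and the other levels in the same order. The calculation gives a reaction energy of 13.0 kcal/mol in electronic energy between the separate, relaxed molecules of the two sides at B3LYP-D3(BJ)/def2-SVP in the gas phase. Next stands a reaction energy of 8.3 kcal/mol in electronic energy between the separate, relaxed molecules of the two sides at B3LYP/6-31G(d)//B3LYP-D3(BJ)/def2-SVP in the gas phase. Then comes a reaction energy of 9.6 kcal/mol in electronic energy between the separate, relaxed molecules of the two sides at B3LYP/def2-SVP//B3LYP-D3(BJ)/def2-SVP in the gas phase. The change of basis set gives a reaction energy of 12.5 kcal/mol in electronic energy between the separate, relaxed molecules of the two sides at B3LYP-D3(BJ)/def2-TZVP//B3LYP-D3(BJ)/def2-SVP in the gas phase. One of the two remaining functionals gives a reaction energy of 17.6 kcal/mol in electronic energy between the separate, relaxed molecules of the two sides at M06-2X/def2-TZVP//B3LYP-D3(BJ)/def2-SVP in the gas phase. The other gives a reaction energy of 16.9 kcal/mol in electronic energy between the separate, relaxed molecules of the two sides at ωB97X-D/def2-TZVP//B3LYP-D3(BJ)/def2-SVP in the gas phase.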